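`[Rh+2:2]<-1<-2<-3<-4([O:6]C(C)=[O:5])(<-[cH]5[cH]1[cH]2[cH-]4[cH]53)<-[n:4]1c(c(=O)n2c(N(c3ccc(cc3)Cl)CC2)n1)-c1[cH:3]ccs1`

N4 of the fused heterocycle stays on Rh2 on both sides of this step, the thiophene stays attached to that heterocycle, and the chlorophenyl group stays on its far nitrogen. Here is the step. `[Rh+2:2]<-1<-2<-3<-4([O:6]C(C)=[O:5])(<-[cH]5[cH]1[cH]2[cH-]4[cH]53)<-[n:4]1c(c(=O)n2c(N(c3ccc(cc3)Cl)CC2)n1)-c1[cH:3]ccs1>>[Rh+2:2]<-1<-2<-3<-4<-5([c:3]6c(scc6)-c6[n:4]5nc5N(CCn5c6=O)c5ccc(cc5)Cl)(<-[cH]5[cH-]4[cH]1[cH]3[cH]52)<-[O:6]=C(C)[OH:5]` The step is a metalation of an aromatic carbon by rhodium, with the proton passed to a bound carboxylate. By the drawing, Rh2-C3 and H3-O5 form, and C3-H3 breaks. The source of both energies and geometries is a neural network potential, OrbMol v2. At the start Rh2 carries cyclopentadienyl and acetate. O6 of that acetate sits on the metal and O5 hangs free. At the start C3 touches Rh2, although the drawing gives no bond. In the end drawing, the acetic acid sits on Rh2 through O6, the former H3 sits on O5, and C3 and N4 both hold the metal in a metallacycle.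

The forecaster had the drawing, the type of step and a note on the start, and no number. It read the metal as a strongly electrophilic centre, with a bare ring that left it less electron-rich and less crowded than a permethylated ring, and with a positive charge on the complex. With N4 holding the metal and C3 already touching it, it judged the substrate pre-organised, and it saw a metallacycle forming with little strain. It reasoned that this starting form had already paid for opening the acetate and bringing the bond to the metal, leaving only the proton shift, with O5 free to reach H3. That pointed it to a low barrier, helped by an electron-rich, fairly acidic thiophene position that the cationic metal polarised further. At the saddle point it pictured proton transfer fairly early to central, with the metal-carbon bond almost formed. For the end it kept a strong metal-aryl bond and a neutral acetic acid held through its carbonyl oxygen, and it weighed the loss of the anionic oxygen donor against the gain from that bond, which made the step mildly downhill.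

Now the calculation. The system carries a single positive charge overall, with no counterion. OrbMol v2 approximates ωB97M-V/def2-TZVPD; a small network taught at that level on like steps corrected its electronic energies. Zero-point energy is missing from the electronic energies, and a hydrogen moves in this step. Gas-phase electronic energy is meant, measured from the starting minimum. The step costs a barrier that comes to 5.5 kcal/mol. The path began from one initial conformer. On the barrier the forecaster offered 7.0 kcal/mol, which is 1.5 kcal/mol too high. Opening the carboxylate chelate comes before this step and is not in the barrier. Counted from the start, the final form is 15.1 kcal/mol lower. That leaves a return barrier of 20.6 kcal/mol. The guess for end minus start, -4.0 kcal/mol, turned out 11.1 kcal/mol too high.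

Then the geometry, bond by bond. Rh2-C3 is 2.18 Å in the transition structure, against 2.46 Å in the reactant form and 2.02 Å in the product form. The guess for Rh2-C3 in the transition state, 2.16 Å, came out 0.02 Å too short. C3-H3 runs from 1.08 Å in the reactant form to 1.27 Å at the transition state. The forecast of 1.33 Å for C3-H3 at the saddle came out 0.06 Å too long. At the transition state H3-O5 is 1.39 Å, in the product form 0.98 Å. At the saddle point the angle C3-H3-O5 comes to 169°. Rh2-O6 comes to 2.07 Å at the saddle point, against 2.03 Å in the reactant form and 2.14 Å in the product form. At the transition state the angle O6-Rh2-C3 comes to 99°, and the angle N4-Rh2-C3 is 78° at the saddle and 79° in the product form.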